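`N#C/[CH:3]=[CH:9]/[CH:2]=[CH2:8].CN1C(=O)[CH:1]=[CH:7]C1=O`

Let us start with the bonds. C8-C1 forms and C3-C7 forms; these are the two new bonds between the diene `[CH2:8]=[CH:2]/[CH:9]=[CH:3]/C#N` and the maleimide `CN1C(=O)[CH:1]=[CH:7]C1=O`. Within the diene, C8-C2 drops to a single bond, C9-C3 drops to a single bond, and C2-C9 rises to a double bond. In the imide ring, C1-C7 drops to a single bond. The reacting atoms form a ring of six atoms at the transition state, and its shape is endo. The cyano group stands on C3, and the product is `CN1C(=O)[C@@H]2[C@H](C#N)C=CC[C@@H]2C1=O`.

Now the questions we want on the board. How high is the barrier of this saddle point? Does that number stay the same when we change the kind of energy? And from which starting point do we count?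

Here we need a convention, and we write it on the board: the level is ωB97M-V/def2-TZVP//B3LYP-D3(BJ)/def2-SVP in the gas phase and the energies are given in electronic energy, unless something else is named; a barrier is counted from the separated molecules. With that settled, we write a 15.0 kcal/mol barrier in electronic energy above the separated molecules at ωB97M-V/def2-TZVP//B3LYP-D3(BJ)/def2-SVP in the gas phase.

Next we walk through the kinds of energy. Zero-point energy is the vibrational energy that a molecule keeps even in its ground vibrational state. With it included, the calculation has a 16.7 kcal/mol barrier in electronic energy with zero-point energy above the separated molecules at ωB97M-V/def2-TZVP//B3LYP-D3(BJ)/def2-SVP in the gas phase. The enthalpy comes next on the board, as a 15.9 kcal/mol barrier in enthalpy above the separated molecules at ωB97M-V/def2-TZVP//B3LYP-D3(BJ)/def2-SVP in the gas phase. What happens on the way to free energy? On the geometry level itself, going from electronic energy to free energy (harmonic, 1 atm) at B3LYP-D3(BJ)/def2-SVP in the gas phase raises the barrier, counted from the separated molecules, by 15.2 kcal/mol. For the same saddle point we then write a 30.2 kcal/mol barrier in free energy (harmonic, 1 atm) above the separated molecules at ωB97M-V/def2-TZVP//B3LYP-D3(BJ)/def2-SVP in the gas phase. How do the low modes enter? Treated after Grimme, they leave us with a 30.8 kcal/mol barrier in free energy (low modes after Grimme, 1 atm) above the separated molecules at ωB97M-V/def2-TZVP//B3LYP-D3(BJ)/def2-SVP in the gas phase. And the standard state? Changing it, we arrive at a 28.9 kcal/mol barrier in free energy (low modes after Grimme, 1 M) above the separated molecules at ωB97M-V/def2-TZVP//B3LYP-D3(BJ)/def2-SVP in the gas phase.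

Now the starting point of the count. The two partners form a complex, and that complex is a zero of its own. Counted from it, the computed value is a 16.5 kcal/mol barrier in electronic energy above the complex of the two partners at ωB97M-V/def2-TZVP//B3LYP-D3(BJ)/def2-SVP in the gas phase. In free energy the same zero yields a 20.0 kcal/mol barrier in free energy (low modes after Grimme, 1 M) above the complex of the two partners at ωB97M-V/def2-TZVP//B3LYP-D3(BJ)/def2-SVP in the gas phase. How far apart do the two zeros lie on the geometry level? There, counted from the complex of the two partners the barrier in electronic energy at B3LYP-D3(BJ)/def2-SVP in the gas phase is 3.6 kcal/mol higher than counted from the separated molecules. Keep basis-set superposition in mind: with a double-zeta basis, partners that sit close use each other's basis functions, so the complex and the saddle point both come out a few kcal/mol too low relative to the separated molecules.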